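Let us put the two reactants on the board, `CC(C)(CO)[OH:4]` and `[N:6]#[N:3]`, and beside them the product `CC(C)(CO)[O:4]/[N:6]=[N:3]\[H]`. The forecaster's first thought on seeing them was that the tertiary hydroxyl group would have to add across the nitrogen-nitrogen triple bond from one side. What we read off the drawing ourselves is plain enough. O4-H4 breaks. N3-H4 forms and O4-N6 forms. The triple bond of the reactant is drawn as a double bond in the product. At the saddle point the reacting atoms O4, H4, N3 and N6 form a ring of four atoms.

Now the reasoning toward a barrier. The forecaster reasoned that dinitrogen is exceptionally stable and would accept neither a proton nor an oxygen lone pair willingly. It reasoned that the product would trade one component of the triple bond and a strong bond from oxygen to hydrogen for a weak oxygen-nitrogen bond and a middling bond from nitrogen to hydrogen. The forecaster expected further costs from the small ring, from an unfavourable orbital situation and from bending dinitrogen, so the barrier should stand above the energy of the product. The alkyl group and the neighbouring hydroxymethyl group were expected to change that estimate only slightly.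

Then the look of the transition state. The forecaster argued that a step so costly in energy should have a transition state like the product. H4 should then sit mostly on N3, with a distance to nitrogen only moderately stretched over a normal one. The forecaster thought that the oxygen-nitrogen contact would be less developed, since such bonds are weak and long, but that it should be clearly forming.

The RGD1 data set gives the saddle point and the energies: electronic energies at B3LYP-D3/TZVP in the gas phase, each side as the set optimised it, each molecule on its own. Ours, on the set's geometries, are the bond orders (Wiberg, IAO basis) and the IAO charges, at B3LYP-D3(BJ)/def2-SVP. The set assigned the saddle point to this reaction with a trained classifier, and it reports no path followed from it at a DFT level.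

We take the geometry of the four-membered ring one bond at a time, and we begin where the hydrogen sits. The optimised saddle point has an N3-H4 distance of 1.12 Å at the transition state, while its old partner stands off with an O4-H4 distance of 1.65 Å. On that hydrogen contact to nitrogen, the forecast of 1.15 Å for N3-H4 was 0.03 Å too long, which counts as a hit. The remaining side of the ring is the heavy-atom contact, and the calculation finds an O4-N6 distance of 1.94 Å. The forecast of 1.75 Å for O4-N6 was 0.19 Å too short.

The bond orders describe the same picture in another currency. We find an N3-H4 bond order of 0.66, beside an O4-H4 bond order of 0.22, and for the dinitrogen unit itself an N6-N3 bond order of 2.43. As shares of the whole change, N3-H4 stands at 76% of its change in bond order, and O4-H4 stands at 76% of its change in bond order. For the heavy-atom bond, O4-N6 stands at 51% of its change in bond order. Averaging over the ring, on average the three forming and breaking bonds stand at 68% of their change in bond order. Where that places the saddle point between the two sides: the blind forecast that the transition state would be late holds: the saddle point is late.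

That leaves the energies, which we write at the bottom of the board. For the step as a whole the data set has a reaction energy of 65.2 kcal/mol. Read in the other direction, the product faces a reverse barrier above the product that comes to 20.3 kcal/mol. In the forward direction the computed climb is an 85.4 kcal/mol barrier above the separate reactants. Against this height, the blind forecast of 85.0 kcal/mol for the barrier was 0.4 kcal/mol too low, which counts as a hit. A second calculation, at the more reliable ωB97M-V/def2-TZVP//B3LYP-D3(BJ)/def2-SVP and with each molecule at its lowest located minimum, gives this step a forward barrier of 94.7 kcal/mol.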